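`C[Si](C)(C)C/C=[C:3]1\[CH2:7][C:9](=O)[O:4]1>>C[Si](C)(C)CC=[C:3]=[CH2:7].O=[C:9]=[O:4]`

`O=[C:9]1[CH2:7]/[C:3](=C\OC(F)(F)F)[O:4]1>>O=[C:9]=[O:4].FC(F)(F)OC=[C:3]=[CH2:7]`

Taken from left to right as drawn, the one reaction is a loss of carbon dioxide from a 4-alkylidene beta-lactone to an allene and so is the other.

The single change between the two structures is one group on the alkene carbon outside the ring: a (trimethylsilyl)methyl group, bonded through its methylene carbon, in the (trimethylsilyl)methyl member, and a trifluoromethoxy group, bonded through its oxygen, in the trifluoromethoxy member. On the left-hand side of each reaction stands one molecule with a four-membered ring. That ring consists of C3, C7, C9 and O4, with C9 as the carbonyl carbon and C3 as the ring carbon that carries the exocyclic double bond. On the right-hand side of each reaction stand two molecules: carbon dioxide, which holds C9 and O4, and an allene, with C3 as its central carbon and C7 as its methylene end. The same bonds change in both reactions. C7-C9 breaks, and O4-C3 breaks. C7-C3 rises to a double bond, and C9-O4 rises to a double bond. On the left-hand side the changed group stands on the carbon next to C3, one bond from an atom whose bonds change. On the right-hand side that carbon is the substituted allene end, still bonded to C3.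

The four numbers rest on the structures optimised in the gas phase; lower means more negative or less positive, and a lower member is named only where the two differ by more than 1.0 kcal/mol; what is compared throughout is the electronic reaction energy at B3LYP-D3(BJ)/def2-SVP; one definition serves both members: right-hand side less left-hand side, taken between the separate, relaxed molecules of the two sides. In the gas phase the (trimethylsilyl)methyl member shows a reaction energy of 1.4 kcal/mol, the trifluoromethoxy member one of 0.6 kcal/mol; the two differ by 0.8 kcal/mol: too close to call. The reaction energies in a conductor-like polarizable continuum model of acetonitrile are 3.5 kcal/mol (the (trimethylsilyl)methyl member) and 2.0 kcal/mol (the trifluoromethoxy member), so that the trifluoromethoxy member lies 1.5 kcal/mol lower. The difference, the trifluoromethoxy member's reaction energy less the (trimethylsilyl)methyl member's, is what a formal exchange would cost or give: the trifluoromethoxy member's reaction forwards together with the (trimethylsilyl)methyl member's backwards. The step from the gas phase to the conductor-like model of acetonitrile changes the reaction energy of the (trimethylsilyl)methyl member by +2.1 kcal/mol and that of the trifluoromethoxy member by +1.4 kcal/mol; with its sign, the difference is -0.8 kcal/mol before and -1.5 kcal/mol after the change, 0.7 kcal/mol apart. Within the class (40 counted pairs from 42 reactions), the median sizes are 1.4 kcal/mol for the shift of a reaction energy and 0.7 kcal/mol for the change of a difference; in eight pairs out of ten the change stays at 1.3 kcal/mol or less; for the 20 pairs that can be ranked in the gas phase, the ranking in the conductor-like model of acetonitrile is the same in 14, reversed in none and too close to call in 6; this pair was itself counted. For one more pair from the class, estimate the difference in the conductor-like model of acetonitrile by the one in the gas phase; eight times out of ten the two lie within 1.3 kcal/mol; of the 20 ranked pairs the ranking survives in 14; for a single reaction energy the median shift is 1.4 kcal/mol, two times the difference's 0.7 kcal/mol or more; what is measured is the change of medium, not the error of the continuum model. Carried over unchanged, this pair's difference would be off by 0.7 kcal/mol, within the 1.3 kcal/mol allowed; in the gas phase no lower member can be named, while in the conductor-like model of acetonitrile the trifluoromethoxy member lies lower.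

How often such an estimate holds was counted on some computed cases of the class; for further cases it may hold less often.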